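`C[C@@H:5]1[N:6]=[N:9][CH2:3][CH:4]=[C:7]1C1CC1>>C/[CH:5]=[C:7](/C1CC1)[CH:4]=[CH2:3].[N:6]#[N:9]`

`C[Si](C)(C)C[C:7]1=[CH:4][CH2:3][N:9]=[N:6][C@H:5]1C>>C[Si](C)(C)C/[C:7](=[CH:5]/C)[CH:4]=[CH2:3].[N:6]#[N:9]`

Read from left to right, both reactions drawn here are of one class: each is a retro-Diels-Alder loss of dinitrogen from a 3,6-dihydropyridazine to a diene.

The two structures differ at a single position: the group on C7 is a cyclopropyl ring in the cyclopropyl member and a (trimethylsilyl)methyl group in the (trimethylsilyl)methyl member. The rest of the drawing is common to both. Each reactant is a six-membered ring of C5, N6, N9, C3, C4 and C7, with a double bond between N6 and N9 and another between C4 and C7. C3 is a methylene carbon; C5 bears a methyl group and a hydrogen and is a stereocentre. In both members C5-N6 breaks and C3-N9 breaks, and no bond forms between atoms that were unbound. The other changes lie in bonds already present: C5-C7 rises to a double bond, C4-C3 rises to a double bond, C7-C4 drops to a single bond, and N9-N6 becomes a triple bond. C7, the atom carrying the varied group, neither gains nor loses a neighbour. On one side it is bonded to C5, which loses N6; on the other it is bonded to C4, whose neighbour C3 loses N9. The products are dinitrogen, from N6 and N9, and an open-chain diene with the carbon sequence C3, C4, C7, C5.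

The geometries come from the gas phase for both media; electronic energy and the level B3LYP-D3(BJ)/def2-SVP apply to every barrier here; two barriers that lie 1.0 kcal/mol or less apart count as too close to call; for either member a barrier is the height above the reactant at its lowest located minimum. For the cyclopropyl member the barrier in the gas phase is 14.1 kcal/mol, for the (trimethylsilyl)methyl member it is 13.0 kcal/mol; the (trimethylsilyl)methyl member's is the lower by 1.1 kcal/mol. In a conductor-like polarizable continuum model of toluene one finds a barrier of 15.0 kcal/mol for the cyclopropyl member and of 14.3 kcal/mol for the (trimethylsilyl)methyl member; at 0.7 kcal/mol apart the two are too close to call. Set against the gas phase, the conductor-like model of toluene moves the cyclopropyl member's barrier by +0.9 kcal/mol and the (trimethylsilyl)methyl member's by +1.3 kcal/mol; the (trimethylsilyl)methyl member's barrier less the cyclopropyl member's makes a gap of -1.1 kcal/mol before the change and of -0.7 kcal/mol after, a move of 0.4 kcal/mol. Taking the counted pairs of the class together, 315 pairs of 253 reactions, barriers move by 1.1 kcal/mol in the median, gaps by 0.2 kcal/mol, each taken without its sign; in eight of ten pairs the gap moves by 0.4 kcal/mol at most; among the 144 pairs with a called gap in the gas phase the order is the same in the conductor-like model of toluene for 127, the other way round for none and too close to call for 17; this pair is one of those counted. For a further pair of this class, the gap in the gas phase carries over to the conductor-like model of toluene as it is, within 0.4 kcal/mol in eight cases of ten; a single barrier is another matter: its median move, 1.1 kcal/mol, is at least twice the gap's, 0.2 kcal/mol; none of these numbers says how accurate the continuum model is. With 0.4 kcal/mol, the move of this pair's gap lies within the allowance of 0.4 kcal/mol; the order of the two is called in the gas phase and too close to call in the conductor-like model of toluene.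

How often such an estimate holds was counted on some computed cases of the class; for further cases it may hold less often.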